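`C[C:3](=[CH2:7])[C-:9](F)[N+:8](C)=[CH2:5]>>C[C:3]1=[C:9](F)[N:8](C)[CH2:5][CH2:7]1`

`CCC[C-:9]([C:3](C)=[CH2:7])[N+:8](C)=[CH2:5]>>CCC[C:9]1=[C:3](C)[CH2:7][CH2:5][N:8]1C`

Each of the two reactions drawn here, read from left to right, is a 1,5-electrocyclisation of a C-vinyl azomethine ylide.

The one change between the two structures stands on C9: a fluorine atom in the fluoro member, a straight propyl chain in the propyl member. Everything else is drawn alike. Each reactant is an open chain of five atoms: C7, C3, C9, N8, C5. At one end, C7 is a methylene carbon double-bonded to C3, and C3 carries a methyl group. At the other end, C5 is a methylene carbon double-bonded to N8, which carries a methyl group and the formal positive charge. C9, between C3 and N8, carries the formal negative charge. In both reactions the new bond is C5-C7, joining the two methylene ends, and no bond breaks as drawn. N8-C5 drops to a single bond, C3-C7 drops to a single bond, and C9-C3 rises to a double bond. The changed group sits on the middle atom of the chain: C9 is an end of that new double bond, and it lies two bonds from each end of the new single bond, from C5 by way of N8 and from C7 by way of C3. Each product is a neutral five-membered ring holding one nitrogen, N8, with methyl groups on N8 and C3 and the fluorine atom or the propyl chain on C9.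

For either member a barrier is the height above the reactant at its lowest located minimum; the energies in both media rest on the geometries optimised in the gas phase; all barriers here are electronic energies from one level, B3LYP-D3(BJ)/def2-SVP; no lower barrier is named where the two lie within 1.0 kcal/mol.

In the gas phase the barrier is 6.9 kcal/mol for the fluoro member and 8.8 kcal/mol for the propyl member: the two lie 1.9 kcal/mol apart, and the fluoro member has the lower barrier.

The barriers in a conductor-like polarizable continuum model of toluene are 7.1 kcal/mol for the fluoro member and 8.3 kcal/mol for the propyl member; the fluoro member's is the lower by 1.2 kcal/mol.

The barriers move by +0.2 kcal/mol for the fluoro member and by -0.5 kcal/mol for the propyl member between the gas phase and the conductor-like model of toluene; the gap, the propyl member's barrier less the fluoro member's, goes from +1.9 kcal/mol to +1.2 kcal/mol: a move of 0.7 kcal/mol.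

Across 169 counted pairs of 127 reactions in this class, barriers move by 0.1 kcal/mol in the median, gaps by 0.2 kcal/mol, each taken without its sign; in eight of ten pairs the gap moves by 0.4 kcal/mol at most; of the 86 pairs with a called gap in the gas phase the order is the same in the conductor-like model of toluene for 76, the other way round for none and too close to call for 10; this pair is among those counted.

As for a further pair of this class, the gap in the gas phase carries over to the conductor-like model of toluene as it is, within 0.4 kcal/mol in eight cases of ten; a single barrier moves no further here than a gap: 0.1 kcal/mol in the median against 0.2 kcal/mol; none of these numbers says how accurate the continuum model is.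

Worked on this pair: a move of 0.7 kcal/mol, beyond the allowance of 0.4 kcal/mol; the fluoro member has the lower barrier in the gas phase and in the conductor-like model of toluene alike: the order holds.

How often such an estimate holds was counted on some computed cases of the class; for further cases it may hold less often.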